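Question: for the step `C=[C:1](/[CH:8]=[O+]\[CH-:6]C)[CH2:5]O>>C=[C:1]=[CH:8]O[CH:6](C)[CH2:5]O`, how high is the barrier, how long are the two changing carbon-carbon bonds at the saddle point, and where along the path does the saddle point lie?

The forecaster could see the two drawn structures, the list of bonds that change, the method and the medium. It could see no energy, no optimised geometry and no bond order. The reactant `C=[C:1](/[CH:8]=[O+]\[CH-:6]C)[CH2:5]O` carries a formal negative charge on C6 and a formal positive charge on the oxygen that joins C6 to C8. C1 bears a terminal methylene group, C8 and the hydroxymethyl carbon C5. In the product `C=[C:1]=[CH:8]O[CH:6](C)[CH2:5]O` both formal charges are gone and the oxygen is an ether oxygen. C5 has left C1 and sits on C6, and C1 is now the middle carbon of an allene. As drawn, C6-C5 forms, C5-C1 breaks, and C8-C1 rises to a double bond.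

The forecaster pictured the lone pair on C6 reaching for C5. It reasoned that the pair of the C5-C1 bond would slide in between C1 and C8, and that the pair of the carbon-oxygen double bond would collapse onto the oxygen. The forecaster argued that quenching the two formal charges should make the step strongly exothermic. From a high-energy charged reactant and a neutral product the forecaster concluded that the transition state should come early. It therefore expected C5-C1 to be only moderately stretched there, and it expected the new contact C6-C5 to be still long. The forecaster thought that the cost of the step would lie in bending the chain until C5 could bridge to C6, and it expected a modest barrier from that.

Now the calculation, beginning with the geometry of the saddle point. The path has a single stage. The breaking bond starts from a C5-C1 distance of 1.52 Å at the reactant end of the path, and the optimised saddle point has a C5-C1 distance of 2.04 Å at the transition state. For this bond, the forecast of 2.05 Å for C5-C1 came out 0.01 Å too long, which counts as a hit. The forming bond shows a C6-C5 distance of 2.19 Å, on its way to a C6-C5 distance of 1.53 Å at the product end of the path. The blind forecast of 2.35 Å for C6-C5 at the transition state came out 0.16 Å too long.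

The next question is how far the bonds have come, and a convention is needed for it: by bond order is meant the Wiberg bond order in the IAO basis, by charge the IAO charge, at B3LYP-D3(BJ)/def2-SVP. The saddle point has C6-C5 with a bond order of 0.43 at the transition state and C5-C1 with a bond order of 0.45. Beside them stands C8-C1 with a bond order of 1.54. Counted as progress, the two forming and breaking bonds have made 49% of their change in bond order on average. On the position of the saddle point along the path, the blind forecast that the transition state would be early does not hold: the transition state is central.

The energies remain. Their convention is this: barriers are counted from the minimum at the reactant end of the path; unless something else is named they are given in electronic energy, in the gas phase, at ωB97M-V/def2-TZVP//B3LYP-D3(BJ)/def2-SVP. Between the two ends the calculation finds a reaction energy in electronic energy between the minima at the two ends of the path at ωB97M-V/def2-TZVP//B3LYP-D3(BJ)/def2-SVP in the gas phase that comes to -40.6 kcal/mol. The climb to the saddle point comes out as a barrier of 32.3 kcal/mol in electronic energy above the minimum at the reactant end of the path at ωB97M-V/def2-TZVP//B3LYP-D3(BJ)/def2-SVP in the gas phase. Regarding that height, the blind forecast of 24.0 kcal/mol for the barrier in electronic energy above the minimum at the reactant end of the path at ωB97M-V/def2-TZVP//B3LYP-D3(BJ)/def2-SVP in the gas phase came out 8.3 kcal/mol too low.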